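`COC(=O)C[C:5](=[O:4])[SiH3:2]`

Si2-O4 and Si2-C5 are the two bonds at stake in `COC(=O)C[C:5](=[O:4])[SiH3:2]>>COC(=O)C[C:5][O:4][SiH3:2]`.

The step drawn here, read from left to right, is a 1,2-shift of silicon from carbon to oxygen in an acylsilane.

What is the molecule on the left? It is `COC(=O)C[C:5](=[O:4])[SiH3:2]`, a methyl ester whose methylene carbon is joined to C5, the carbonyl carbon of the acylsilane. C5 is double-bonded to O4 and single-bonded to Si2, and Si2 carries three hydrogens.

What is the molecule on the right? It is `COC(=O)C[C:5][O:4][SiH3:2]`, a siloxycarbene. As drawn, C5 has two bonds, one to the methylene carbon and one to O4, and it bears no hydrogen.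

Which bonds differ between the two sides? Si2-O4 is new on the product side, and Si2-C5 is gone. C5-O4 drops to a single bond.

What surrounds the reacting atoms in the product? O4 stands between C5 and Si2, with a single bond to each. The neighbours of Si2 are O4 and the three hydrogens.

Do the drawings carry any charge? Both structures are neutral, with no formal charge on any atom.

All energies are electronic energies in the gas phase; one set of geometries, optimised at B3LYP-D3(BJ)/def2-SVP, serves both levels; reaction energies are differences between the reactant and the product, each at its lowest located minimum. The reaction energy of this step is 28.3 kcal/mol at M06-2X/def2-TZVP, 29.1 kcal/mol at ωB97M-V/def2-TZVP: a shift of +0.8 kcal/mol. Over 105 counted steps of this class, the same change of level shifts the reaction energy by +0.6 kcal/mol in the median, by +0.3 kcal/mol to +0.8 kcal/mol in eight of ten; among those counted, this step lies at the upper end of that span. For a further step of this class, the estimate of the reaction energy at ωB97M-V/def2-TZVP is the value at M06-2X/def2-TZVP plus 0.6 kcal/mol, allowing 0.3 kcal/mol, as far as that span reaches from the median; it is the shift's spread that the margin measures: how near either level comes to the true value is another matter. Worked on this step, 28.3 kcal/mol plus 0.6 kcal/mol makes 28.9 kcal/mol; at ωB97M-V/def2-TZVP the calculation gives 29.1 kcal/mol, a gap of 0.2 kcal/mol, inside the margin.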